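Question: what does the step `Fc1cc(F)cc([C:5](/[CH:8]=[CH:3]\[CH:1]=[CH2:2])=[O:4])c1>>Fc1cc(F)cc([C:5]2=[CH:8][CH:3]=[CH:1][CH2:2][O:4]2)c1` do at its labelled atoms, and what barrier does it carry?

Answer: as drawn, O4 is the oxygen of a ketone, doubly bonded to C5, and C5 carries a phenyl ring with fluorine at both meta positions. The second substituent on C5 is a chain of four carbons, C8, C3, C1 and C2, with one double bond between C8 and C3, on which C5 and C1 stand cis, and another between C1 and C2. C2 is a methylene end, while C8, C3 and C1 each bear one hydrogen. As drawn, from left to right, this step is a 6 pi electrocyclic ring closure. C2-O4 forms and closes a six-membered ring, in which O4 is bonded to both C2 and C5. C5-O4 drops to a single bond, and C8-C5 rises to a double bond. C3-C8 drops to a single bond, and C1-C3 rises to a double bond. C2-C1 drops to a single bond.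

Every structure stays as optimised in the gas phase; a solvent model changes the energy alone; barriers are told in electronic energy, at B3LYP-D3(BJ)/def2-SVP; the zero of every barrier is the reactant at its lowest located minimum. This step's barrier stands at 22.3 kcal/mol in a conductor-like polarizable continuum model of acetonitrile and at 21.7 kcal/mol in the SMD (solvation model based on density) continuum model of acetonitrile: a change of -0.6 kcal/mol. Looking at all 134 counted steps of this class, the median of the shifts is -0.7 kcal/mol, and -0.9 kcal/mol to -0.5 kcal/mol is the span of eight in ten; this step, itself counted, lies within that span. Where a further step of this class comes in, to get the barrier in the SMD model of acetonitrile, take 0.7 kcal/mol off the one in the conductor-like model of acetonitrile; the margin that goes with the estimate is 0.2 kcal/mol (so far does the span reach from its median); that margin is on the change of model alone. This step's barrier by the rule is 22.3 kcal/mol less 0.7 kcal/mol, which is 21.6 kcal/mol, and the calculation in the SMD model of acetonitrile has 21.7 kcal/mol, and that leaves 0.1 kcal/mol, inside the margin; had nothing been taken off, 0.6 kcal/mol would lie between the two.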